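`[H]/N=C(/N)[C:8](O[CH2:5][CH2:7][CH3:2])=[CH2:4]`

Four bonds carry this step. C4-H2 forms and C5-C8 forms, while C2-H2 breaks and C5-C7 breaks. The starting material is `[H]/N=C(/N)C(=C)OCCC`, drawn with its labels as `[H]/N=C(/N)[C:8](O[CH2:5][CH2:7][CH3:2])=[CH2:4]`. It has a propyl chain hanging from the ether oxygen, and that oxygen sits on C8, which also holds the amidine group and a double bond to the methylene carbon C4.

Follow the chain outward from the oxygen: C5, then C7, then the terminal methyl carbon C2 with the hydrogen H2. H2 leaves C2 and lands on C4, which turns that methylene into a methyl group. C5 lets go of C7 and bonds to C8. C5 and C8 are both attached to the same oxygen, so a three-membered ring of oxygen, C5 and C8 closes, and the product is the epoxide `[H]/N=C(/N)[C:8]1([CH3:4])[CH2:5]O1`. C8-C4 drops to a single bond. The two carbons left over, C7 and C2, have each given up one bond, and C7-C2 rises to a double bond; they depart as ethylene, `C=C`.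

At the saddle point the reacting atoms C8, C4, H2, C2, C7 and C5 form a ring of six atoms. The saddle point and the minima on both sides of it were optimised at B3LYP-D3(BJ)/def2-SVP in the gas phase; each of the other levels is a single point on those structures.

What does a synthetic chemist want to ask of such a result? How high is the climb to this saddle point? How does that number read when another level is applied to the same structures? What does the ethylene loss cost between the two ends of the path?

A word on conventions comes ahead of the energies: energies are given in electronic energy at B3LYP-D3(BJ)/def2-SVP in the gas phase, unless something else is named, and a barrier is counted from the minimum at the reactant end of the path.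

For the climb, the barrier in electronic energy above the minimum at the reactant end of the path in the gas phase, always with the saddle point and the minima on both sides as optimised at B3LYP-D3(BJ)/def2-SVP, comes to 91.0 kcal/mol at B3LYP-D3(BJ)/def2-SVP, 93.0 kcal/mol at B3LYP/def2-SVP, 92.7 kcal/mol at M06-2X/def2-TZVP and 94.5 kcal/mol at ωB97M-V/def2-TZVP.

Now the reaction energies, starting with the geometry's own level, where the calculation finds a reaction energy in electronic energy between the minima at the two ends of the path at B3LYP-D3(BJ)/def2-SVP in the gas phase that comes to 30.4 kcal/mol. Leaving the dispersion term out yields a reaction energy in electronic energy between the minima at the two ends of the path at B3LYP/def2-SVP//B3LYP-D3(BJ)/def2-SVP in the gas phase that comes to 29.3 kcal/mol. The next level in the series returns a reaction energy in electronic energy between the minima at the two ends of the path at M06-2X/def2-TZVP//B3LYP-D3(BJ)/def2-SVP in the gas phase that comes to 26.2 kcal/mol. The remaining one comes back with a reaction energy in electronic energy between the minima at the two ends of the path at ωB97M-V/def2-TZVP//B3LYP-D3(BJ)/def2-SVP in the gas phase that comes to 26.2 kcal/mol.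

That leaves the shifts in the barrier against the geometry's own level, in the same order. For the dispersion term, at B3LYP-D3(BJ)/def2-SVP, in electronic energy, the D3(BJ) dispersion term lowers the barrier, counted from the minimum at the reactant end of the path, by 2.0 kcal/mol. Going from B3LYP-D3(BJ)/def2-SVP to M06-2X/def2-TZVP//B3LYP-D3(BJ)/def2-SVP, in electronic energy in the gas phase, raises the barrier, counted from the minimum at the reactant end of the path, by 1.7 kcal/mol. Going from B3LYP-D3(BJ)/def2-SVP to ωB97M-V/def2-TZVP//B3LYP-D3(BJ)/def2-SVP, in electronic energy in the gas phase, raises the barrier, counted from the minimum at the reactant end of the path, by 3.5 kcal/mol.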